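A carbonyl carbon with an isopropyl group on it meets a nitrogen with a hydroxyl group on it: `C[CH:9](C)[CH:5]=O.O[NH2:8]>>C[CH2:9]C.O=[CH:5][NH:8]O`. The steps of one class all share one pattern of changing bonds between the same elements; in this step a carbon-hydrogen bond forms, a carbon-nitrogen bond forms, a carbon-carbon bond breaks and a hydrogen-nitrogen bond breaks; the members are steps that start from two molecules, taken from a public data set and computed anew. The class takes in which changing bonds share an atom and leaves out all else in a structure; in size the members go up to 10 non-hydrogen atoms. One molecule, `C[CH:9](C)[CH:5]=O`, is isobutyraldehyde. Its aldehyde carbon C5 bears the carbonyl oxygen and one hydrogen, and the neighbouring carbon C9 bears two methyl groups and one hydrogen. The other molecule, `O[NH2:8]`, is hydroxylamine. Its nitrogen N8 bears a hydroxyl group and two hydrogens, one of them named H8. Four bonds change, and all of them lie among the atoms C5, C9, N8 and H8. The bond C9-C5 breaks: this is the bond between the aldehyde carbon and the isopropyl group. The bond N8-H8 breaks as well, at the nitrogen of hydroxylamine. C9-H8 forms at the isopropyl carbon, and C5-N8 forms at the aldehyde carbon. At the saddle point the reacting atoms form a ring of four atoms. The right side of the drawing holds two new molecules: propane, `C[CH2:9]C`, where C9 now bears the former H8 in place of the aldehyde carbon, and `O=[CH:5][NH:8]O`, a formamide whose carbon C5 now bears the nitrogen N8. In this class two molecules meet at the saddle point; its barriers here are measured from the separated molecules, at B3LYP-D3(BJ)/def2-SVP, on that level's own geometries and harmonic frequencies, each gas ideal at 1 atm, 298.15 K. The Gibbs free energy of activation is the electronic barrier plus the changes in zero-point energy and thermal enthalpy, plus the entropy term, which is minus the temperature times the change in entropy. In free energy the barrier of this step reads 66.0 kcal/mol, in electronic energy 55.6 kcal/mol: they differ by the correction, +10.4 kcal/mol. The entropy term alone comes to +13.0 kcal/mol: at the saddle point two molecules move as one unit, and free motion has turned into vibration. +9.7 kcal/mol is the median correction over 88 of the class's steps, and +8.3 kcal/mol to +11.2 kcal/mol holds four in five of them; the step told here lies inside that range. With only the electronic barrier of a further step in hand: add 9.7 kcal/mol, keep 1.5 kcal/mol as margin; at least four of five counted steps lay inside. Applied here the rule yields 65.3 kcal/mol, the calculation 66.0 kcal/mol; that leaves 0.7 kcal/mol, which is inside the margin. This step's electronic barrier is better taken from ωB97M-V/def2-TZVP, which on the same geometries gives 63.7 kcal/mol.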